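Let us begin with what the forecaster could see, and what it could not. It saw the structures, the list of bonds that change, and the method. It saw no number of the calculation. You are in the same position for the moment, so look at the ring with me.

The reactant is `C[N:1]1[C:6](=O)[CH2:3]/[C:7]1=C\N`, a four-membered ring made of N1, C6, C3 and C7. N1 bears a methyl group, C6 bears the carbonyl oxygen, C3 is a methylene, and C7 bears the exocyclic aminomethylene group. What has to happen? C3-C7 breaks and N1-C6 breaks. The ring then falls into two pieces, `C=C=O` and `CN=C=CN`. No atom migrates, and the reacting atoms make a ring of four at the transition state.

How did the forecaster go on from there? The forecaster reasoned that the two cleavages would be uneven. It reasoned that the amide linkage N1-C6 would be stretched less at the saddle point, while C3-C7 should be much further gone. The forecaster pictured negative character on C3 supported by the neighbouring carbonyl, and it pictured positive character on C7 supported by the exocyclic amino nitrogen, though it probably mistook the donor here, since direct support would come from N1, the nitrogen bonded to C7. In the forecaster's view this polar help should bring the barrier down somewhat. The forecaster also argued that two single bonds would be traded for two pi bonds in energy-rich cumulenes, so the transition state should be late.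

Now the calculation, geometry first. The calculation gives for the ring C3-C7 measuring 1.52 Å at the reactant end of the path and N1-C6 measuring 1.39 Å. At the saddle point it finds 2.34 Å for C3-C7 and 1.63 Å for N1-C6 at the transition state, with a single imaginary frequency of 584i cm-1.

How far has each bond changed? A word on conventions: bond orders are Wiberg bond orders in the IAO basis and charges are IAO charges, at B3LYP-D3(BJ)/def2-SVP. By that measure, C3-C7 has covered 74% of the way to its product bond order at the transition state. For its partner, N1-C6 has covered 43% of the way to its product bond order. The calculation also gives a synchronicity of 0.73 at the transition state, and the path has a single stage. And the charges on the two carbons that part? The calculation has C3 with a charge of -0.52 e at the transition state and C7 with a charge of 0.15 e.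

Now you need an energy, and again a convention: barriers are counted from the minimum at the reactant end of the path; unless something else is named they are given in electronic energy, in the gas phase, at ωB97M-V/def2-TZVP//B3LYP-D3(BJ)/def2-SVP. The calculation gives a barrier of 77.3 kcal/mol in electronic energy above the minimum at the reactant end of the path at ωB97M-V/def2-TZVP//B3LYP-D3(BJ)/def2-SVP in the gas phase. Across the whole step it gives a reaction energy of 45.2 kcal/mol in electronic energy between the minima at the two ends of the path at ωB97M-V/def2-TZVP//B3LYP-D3(BJ)/def2-SVP in the gas phase.

That leaves the verdicts, item by item. On the carbon-carbon distance: the blind forecast of 2.25 Å for C3-C7 at the transition state came out 0.09 Å too short, which counts as a hit. On the amide distance: the forecast of 1.85 Å for N1-C6 came out 0.22 Å too long. On the place of the saddle point along the path: the blind forecast that the transition state would be late does not hold: the saddle point is central. On the height of the climb: the blind forecast of 40.0 kcal/mol for the barrier in electronic energy above the minimum at the reactant end of the path at ωB97M-V/def2-TZVP//B3LYP-D3(BJ)/def2-SVP in the gas phase came out 37.3 kcal/mol too low.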